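The forecaster thought first of the bridged bicyclic lactone on the left of the arrow. The step as drawn runs `C[C:3]1=[C:6](C)[C@@H:4]2[CH:9]=[C:8](C(F)(F)F)[C@H:11]1[C:2](=O)[O:5]2>>O=[C:2]=[O:5].C[c:3]1[cH:11][c:8](C(F)(F)F)[cH:9][cH:4][c:6]1C`. As drawn, from left to right, this step is a retro-Diels-Alder loss of carbon dioxide from the bicyclic adduct of a 2-pyrone and an alkyne.

In the reactant a six-membered ring runs through C3, C6, C4, C9, C8 and C11. It holds two double bonds, one between C3 and C6 and one between C8 and C9. Methyl groups stand on C3 and C6, and the trifluoromethyl group stands on C8. A bridge of two atoms, the carbonyl carbon C2 and the ring oxygen O5, spans C11 and C4. The bonds that tie this bridge to the ring are C11-C2 and C4-O5, and as drawn both of them break. C2 and O5 leave as carbon dioxide, and the ring that remains is a benzene ring with the same three substituents.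

The forecaster reasoned that the two bonds would break together while the ring took on its third double bond. It judged the driving force to be large, with a benzene ring and a very stable linear carbon dioxide in prospect. The forecaster argued that so large a driving force should give an early transition state, with both bonds stretched yet short of rupture. The two bonds were expected to differ in character. The forecaster thought that C4-O5 would be somewhat further along, because the oxygen could carry partial negative charge as the bond lengthened. C11-C2 was expected to be stiffer and less willing to stretch. The forecaster assumed that the pull toward the benzene ring would keep the two bonds moving nearly in step. It thought that the methyl groups and the trifluoromethyl group would matter little for the barrier. It inferred from all this a figure for the barrier and a stretched length for each of the two bonds.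

The optimised structures can now speak to these points, beginning with the bridge. For its carbon-carbon bond, the calculation has C11-C2 measuring 1.54 Å at the reactant end of the path and C11-C2 measuring 1.74 Å at the transition state. The forecast of 2.15 Å for C11-C2 came out 0.41 Å too long. At the oxygen end of the bridge, the optimised path shows C4-O5 measuring 1.46 Å at the reactant end of the path and C4-O5 measuring 1.95 Å at the transition state. The forecast of 2.05 Å for C4-O5 came out 0.10 Å too long, which counts as a hit.

The question then moves to energy. What follows is enthalpy at B3LYP-D3(BJ)/def2-SVP in the gas phase wherever nothing else is named, with each barrier counted from the minimum at the reactant end of the path. Over the whole step the calculation comes to a reaction energy of -50.9 kcal/mol in enthalpy between the minima at the two ends of the path at B3LYP-D3(BJ)/def2-SVP in the gas phase. The path crosses a barrier in enthalpy above the minimum at the reactant end of the path at B3LYP-D3(BJ)/def2-SVP in the gas phase that comes to 14.6 kcal/mol. The blind forecast of 27.0 kcal/mol for the barrier in enthalpy above the minimum at the reactant end of the path at B3LYP-D3(BJ)/def2-SVP in the gas phase came out 12.4 kcal/mol too high.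

How far have the bonds come at the saddle point? Charges are IAO charges and bond orders are Wiberg bond orders in the IAO basis. The two bonds of the bridge show C11-C2 with a bond order of 0.65 at the transition state and C4-O5 with a bond order of 0.43. C11-C2 has made 28% of its change in bond order, and C4-O5 has made 52% of its change in bond order. The two bonds are thus further out of step than the forecaster assumed. The two breaking bonds have made 40% of their change in bond order on average. Among the ring bonds drawn single in the lactone stand C11-C8 with a bond order of 1.09 and C11-C3 with a bond order of 1.07. The remaining two of that kind are C9-C4 with a bond order of 1.17 and C4-C6 with a bond order of 1.17. The ring bonds drawn double show C8-C9 with a bond order of 1.67 and C3-C6 with a bond order of 1.62. Within the departing fragment stands O5-C2 with a bond order of 1.41. Along the path the bonds change in one stage. Along the path C4-O5 changes before C11-C2, and at the transition state, C11-C2 is less advanced than C4-O5. The blind forecast that the transition state would be early does not hold: the transition state is central.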